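`C[C:5](O)=[O:1].N[C:6](=O)[C:9](=O)[NH2:2]`

On one partner, C5 carries a methyl group and a hydroxyl group and is double-bonded to O1. On the other, two carbonyl carbons are joined to each other: C6 also carries an amino group, and C9 carries the amino nitrogen N2, which holds H2 among its hydrogens. The reaction as drawn is `C[C:5](O)=[O:1].N[C:6](=O)[C:9](=O)[NH2:2]>>C[C:5](O)([OH:1])[C:6](N)=O.O=[C:9]=[NH:2]`.

What has to change? C5-C6 forms and O1-H2 forms, while C9-C6 breaks and N2-H2 breaks. C5-O1 drops to a single bond and C9-N2 rises to a double bond. On the right, C5 bears two hydroxyl groups, the methyl group and C6 with its amino group and its oxygen. C9 leaves with double bonds to its oxygen and to N2, which keeps one hydrogen. At the transition state, C5, C6, C9, N2, H2 and O1 form a ring of six atoms.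

What would one expect from these structures? The forecaster reasoned that a carbon-carbon bond between two carbonyl carbons would have to break while a new one formed between one of them and a third. It expected the methyl group on C5 to deactivate the acid carbonyl slightly. It thought that the amino groups would stabilise the starting molecule by conjugation. The leaving fragment should gain its stability only once C9-C6 and N2-H2 were nearly gone. The forecaster judged the products to be much less stable than the starting pair, and it concluded that the transition state should sit close to them. The forecaster inferred the height of the barrier from these costs.

The sequence was expected to favour the heavy atoms. The forecaster reasoned that C9-C6 would have to lengthen before C6 could bond to C5, and that only the growing C5-C6 bond would make O1 basic enough to take H2. N2-H2 should therefore change after C9-C6. The forecaster pictured two stages as a result: a heavy-atom phase, then a proton-transfer phase.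

Two things are to be followed along the path: the energy and the state of the four bonds that form or break. What follows is electronic energy at B3LYP-D3(BJ)/def2-SVP in the gas phase wherever nothing else is named, with each barrier counted from the complex of the two partners. By bond order is meant the Wiberg bond order in the IAO basis.

Where does the top of the climb lie? The transition state comes at 43% of the stretch of the path in which the bonds change. Four bonds of the ring are the ones to look at there. 43% into the stretch of the path in which the bonds change, the electronic energy at B3LYP-D3(BJ)/def2-SVP in the gas phase stands at 82.2 kcal/mol above the complex of the two partners; C5-C6 is 2.12 Å long (bond order 0.36), O1-H2 is 1.07 Å long (0.58), C9-C6 is 2.11 Å long (0.32), N2-H2 is 1.46 Å long (0.29).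

How high is that top? Counted as a barrier, the climb comes out as an 82.2 kcal/mol barrier in electronic energy above the complex of the two partners at B3LYP-D3(BJ)/def2-SVP in the gas phase. Beside it stands an 87.4 kcal/mol barrier in electronic energy above the complex of the two partners at ωB97M-V/def2-TZVP//B3LYP-D3(BJ)/def2-SVP in the gas phase. The blind forecast of 60.0 kcal/mol for the barrier in electronic energy above the complex of the two partners at B3LYP-D3(BJ)/def2-SVP in the gas phase came out 22.2 kcal/mol too low.

What kind of saddle point is this? The blind forecast that the transition state would be late does not hold: judged by how far the bond changes have come, the transition state is central. One bond serves as a yardstick there, C5-C6. At the transition state, O1-H2 is further along than C5-C6, and at the transition state, N2-H2 is further along than C5-C6.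

Do the bonds change together or one after the other? Each bond has a midpoint of its change, and these can be set side by side. O1-H2 reaches half of its change at 34% of the stretch of the path in which the bonds change, C9-C6 reaches half of its change at 35% of that stretch, and N2-H2 reaches half of its change at 36% of that stretch. For the new carbon-carbon bond, C5-C6 reaches half of its change at 49% of that stretch. The forecaster's expectation that C5-C6 would form ahead of O1-H2 does not hold. The blind forecast that the path would run in two stages does not hold: along the path the bonds change in one stage. On the timing of the two breaking bonds, the forecast that C9-C6 would change before N2-H2 along the path stays open: the calculation does not settle it.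

How do the four bonds stand at the far edge of the stretch? 99% into the stretch of the path in which the bonds change, the electronic energy at B3LYP-D3(BJ)/def2-SVP in the gas phase stands at 44.2 kcal/mol above the complex of the two partners; C5-C6 is 1.65 Å long (bond order 0.84), O1-H2 is 0.98 Å long (0.77), C9-C6 is 2.65 Å long (0.01), N2-H2 is 1.78 Å long (0.09).

The point at 99% of that stretch is not the path's end: its energy stands 23.0 kcal/mol above the minimum at the product end of the path. The calculation gives a 21.2 kcal/mol reaction energy in electronic energy between the minima at the two ends of the path at B3LYP-D3(BJ)/def2-SVP in the gas phase.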